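`CC(=O)N[CH:6]=[CH2:10].CC(C)[C:8](=[O:3])[O:9][OH:2]`

Which bonds have to be made and which broken among C6, C10, O2, O3, O9 and H2? You read that off the reaction as drawn: `CC(=O)N[CH:6]=[CH2:10].CC(C)[C:8](=[O:3])[O:9][OH:2]>>CC(=O)N[C@@H:6]1[CH2:10][O:2]1.CC(C)[C:8]([OH:3])=[O:9]`. The step drawn here, read from left to right, is an epoxidation of an alkene by a peracid (the Prilezhaev reaction).

What do you have on the left? One molecule is an acetamide whose nitrogen carries a vinyl group: C6 is the vinyl carbon bonded to that nitrogen, and C10 is the terminal methylene carbon. The other is the peracid, with an isopropyl group on the carbonyl carbon C8; O3 is the carbonyl oxygen, and the chain runs from C8 through O9 to O2, which bears H2. And on the right? One product is an epoxide, a three-membered ring of two carbons and one oxygen, with the acetamide nitrogen on a ring carbon. The other is a carboxylic acid with an isopropyl group on C8. Which bonds are new? Three form: C10-O2 and C6-O2, which put O2 on both alkene carbons, and H2-O3. Two break: O2-O9 and O2-H2. H2 passes from O2 to O3. C10-C6 drops to a single bond. C8-O3 drops to a single bond, and O9-C8 rises to a double bond. In the epoxide, C6 carries the nitrogen and one hydrogen and is a stereocentre as drawn, while C10 carries two hydrogens.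

Electronic energies in the gas phase are used throughout; the geometries come from B3LYP-D3(BJ)/def2-SVP and stay the same at both levels; a reaction energy is the difference between the separate, relaxed molecules of the two sides. For this step the calculation gives a reaction energy of -44.0 kcal/mol at B3LYP-D3(BJ)/def2-SVP and of -46.6 kcal/mol at ωB97M-V/def2-TZVP: a shift of -2.6 kcal/mol. In this class, with 503 steps counted, the shift has a median of -2.0 kcal/mol, eight of ten from -2.8 kcal/mol to -1.4 kcal/mol; among those counted, this step lies inside that span. On a further step of the class, the estimate of the reaction energy at ωB97M-V/def2-TZVP is the value at B3LYP-D3(BJ)/def2-SVP less 2.0 kcal/mol, allowing 0.8 kcal/mol, as far as that span reaches from the median; that margin is on the change of level alone. For this step the rule yields -44.0 kcal/mol less 2.0 kcal/mol, that is -46.0 kcal/mol, against -46.6 kcal/mol at ωB97M-V/def2-TZVP; the two values lie 0.6 kcal/mol apart, inside the margin.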